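Which bonds change in the step `CS[C:7](=[S:5])[O:3][CH2:2][CH2:1]c1ccc(C(C)=O)cc1>>CS[C:7]([SH:5])=[O:3].CC(=O)c1ccc([CH:1]=[CH2:2])cc1`, in what sequence, and how high is the barrier?

C1 carries H1 and an aryl ring with an acetyl group at the opposite ring position. C2 is a methylene group joined to C1 and to O3. O3 links C2 to C7, and C7 bears the thiocarbonyl sulfur S5 and a methylthio group. Three drawn bonds are involved: H1-S5 forms, while H1-C1 and C2-O3 break. C1-C2 rises to a double bond, O3-C7 rises to a double bond, and C7-S5 drops to a single bond. The reacting atoms S5, C7, O3, C2, C1 and H1 form a ring of six atoms at the transition state.

As drawn, from left to right, this step is a Chugaev elimination.

The forecaster reasoned that the step would pass through a single transition state without intermediates. The forecaster expected H1-C1 to change first, ahead of H1-S5, in a hydrogen transfer that would run ahead of the loss of C2-O3. The forecaster judged that the transition state should sit roughly midway in overall progress and be central, with the hydrogen transfer far advanced and C2-O3 only beginning to lengthen. The acetyl group should stabilise partial negative character at C1, and the conjugation of the new double bond with the ring should lower the barrier.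

The setting, unless another is named: electronic energy, B3LYP-D3(BJ)/def2-SVP, the gas phase, with a barrier measured from the minimum at the reactant end of the path. Bond orders are Wiberg bond orders in the IAO basis.

Take H1 and the bond C2-O3: at 49% of the stretch of the path in which the bonds change, the electronic energy at B3LYP-D3(BJ)/def2-SVP in the gas phase is 37.3 kcal/mol above the minimum at the reactant end of the path, with H1-S5 at 1.79 Å (bond order 0.33), H1-C1 at 1.24 Å (0.56), C2-O3 at 1.98 Å (0.40).

Where does the transition state lie? 51% of the stretch of the path in which the bonds change lies before the transition state, and at the transition state, C2-O3 is further along than H1-C1. The blind forecast that the hydrogen transfer would be far advanced there, with C2-O3 only beginning to lengthen, does not hold. The blind forecast that the transition state would be central holds: judged by how far the bond changes have come at the transition state, 47% on average (under 40% early, over 60% late), the transition state is central; the per cent of the stretch says where it lies on the way, which is another measure.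

In what sequence do the three drawn bonds change? C2-O3 is half changed at 46% of the stretch of the path in which the bonds change; H1-C1 is half changed at 53% of that stretch; H1-S5 is half changed at 55% of that stretch. The blind forecast that the hydrogen transfer would run ahead of the loss of C2-O3 does not hold. The blind forecast that H1-C1 would change before H1-S5 along the path stays open: the calculation does not settle it.

How high is the barrier? The calculation gives a 43.4 kcal/mol barrier at ωB97M-V/def2-TZVP//B3LYP-D3(BJ)/def2-SVP in the gas phase, in electronic energy, above the minimum at the reactant end of the path. The path itself carries a 37.5 kcal/mol barrier at B3LYP-D3(BJ)/def2-SVP in the gas phase, in electronic energy, above the minimum at the reactant end of the path. The blind forecast of 32.0 kcal/mol for the barrier in electronic energy above the minimum at the reactant end of the path at B3LYP-D3(BJ)/def2-SVP in the gas phase proved 5.5 kcal/mol too low.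

Then the bonds to read are H1-S5, H1-C1 and C2-O3 once more: at 74% of the stretch of the path in which the bonds change, the electronic energy at B3LYP-D3(BJ)/def2-SVP in the gas phase is 26.2 kcal/mol above the minimum at the reactant end of the path, with H1-S5 at 1.37 Å (bond order 0.84), H1-C1 at 1.75 Å (0.11), C2-O3 at 2.13 Å (0.11).

At 74% of that stretch the path is not yet at its end: the energy there lies 22.6 kcal/mol above the minimum at the product end of the path. The step comes with a reaction energy of 3.6 kcal/mol at B3LYP-D3(BJ)/def2-SVP in the gas phase, in electronic energy, between the minima at the two ends of the path.

Over how many stages does the path run? The blind forecast that the path would run in one stage holds: the path has a single stage.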